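How high is the barrier of this step, and does it have one value or several?

Let us start with what is drawn: `Cl/[CH:8]=[CH:4]/[CH:2]=[CH2:1].CC(=O)OC[CH:6]=[O:9]>>CC(=O)OC[C@H:6]1[CH2:1][CH:2]=[CH:4][C@@H:8](Cl)[O:9]1`. The chlorine sits on C8, at one end of the diene chain, and C1 at the other end is a bare methylene end. C6 is the aldehyde carbon, doubly bonded to O9, and the acetoxymethyl group sits on C6.

As drawn, from left to right, this step is a hetero-Diels-Alder reaction of a diene with a heterodienophile.

C1-C6 and C8-O9 form and close a six-membered ring that holds O9. C2-C4 rises to a double bond, while C1-C2, C4-C8 and C6-O9 each drop to a single bond. The transition state here is the endo one, its reacting atoms forming a ring of six.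

The forecaster reasoned that the carbonyl would be a poor dienophile next to an activated alkene. It reasoned that the oxygen end was electron-rich and that the chlorine on C8 gave only a modest polarity match. The chlorine was thought to slow the approach a little. The barrier should then exceed that of butadiene with a simple alkene. The forecaster reasoned that turning two pi bonds into two sigma bonds would release energy. It expected less release than in the all-carbon case because the strong carbonyl pi bond would be sacrificed. The forecaster thought that donation from the oxygen lone pair into the carbon-chlorine antibond would partly offset this.

One convention comes ahead of the numbers: unless the sentence names something else, read every energy as electronic energy at ωB97M-V/def2-TZVP on geometries from B3LYP-D3(BJ)/def2-SVP in the gas phase and every barrier as measured from the separated molecules. The calculation gives this step a barrier of 22.2 kcal/mol in electronic energy above the separated molecules at ωB97M-V/def2-TZVP//B3LYP-D3(BJ)/def2-SVP in the gas phase. The blind forecast of 28.0 kcal/mol for the barrier in electronic energy above the separated molecules at ωB97M-V/def2-TZVP//B3LYP-D3(BJ)/def2-SVP in the gas phase turned out 5.8 kcal/mol too high.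

Now your second question. The two partners can also sit together as a complex, and that complex is a starting point of its own. Counted from there, the step has a barrier of 24.6 kcal/mol in electronic energy above the complex of the two partners at ωB97M-V/def2-TZVP//B3LYP-D3(BJ)/def2-SVP in the gas phase. How far apart do the two zeros lie on the geometry's own level? Counted from the complex of the two partners the barrier in electronic energy at B3LYP-D3(BJ)/def2-SVP in the gas phase is 4.4 kcal/mol higher than counted from the separated molecules. One caution: in a basis of this size each partner borrows the other's basis functions once the two are close, which lowers the complex and the transition state by a few kcal/mol against the separated molecules (basis-set superposition).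

Next, hold the structures still and change only the level. Keeping the structures of the saddle point and of the minima on both sides as B3LYP-D3(BJ)/def2-SVP gave them, the barrier in electronic energy above the separated molecules in the gas phase is 16.5 kcal/mol at B3LYP-D3(BJ)/def2-SVP, 20.8 kcal/mol at M06-2X/6-311+G(d,p), 20.0 kcal/mol at ωB97X-D/def2-SVP and 22.2 kcal/mol at ωB97M-V/def2-TZVP. From B3LYP-D3(BJ)/def2-SVP to M06-2X/6-311+G(d,p)//B3LYP-D3(BJ)/def2-SVP the barrier, counted from the separated molecules, rises by 4.3 kcal/mol; both barriers are in electronic energy in the gas phase. From B3LYP-D3(BJ)/def2-SVP to ωB97X-D/def2-SVP//B3LYP-D3(BJ)/def2-SVP the barrier, counted from the separated molecules, rises by 3.5 kcal/mol; both barriers are in electronic energy in the gas phase.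

Last comes where the step leads. The step has a -29.0 kcal/mol reaction energy in electronic energy between the minima at the two ends of the path at ωB97M-V/def2-TZVP//B3LYP-D3(BJ)/def2-SVP in the gas phase. It shows a -28.1 kcal/mol reaction energy in electronic energy between the minima at the two ends of the path at B3LYP-D3(BJ)/def2-SVP in the gas phase. It also carries a -31.4 kcal/mol reaction energy in electronic energy between the separate, relaxed molecules of the two sides at ωB97M-V/def2-TZVP//B3LYP-D3(BJ)/def2-SVP in the gas phase. The blind forecast of -20.0 kcal/mol for the reaction energy in electronic energy between the separate, relaxed molecules of the two sides at ωB97M-V/def2-TZVP//B3LYP-D3(BJ)/def2-SVP in the gas phase turned out 11.4 kcal/mol too high.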